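The forecaster could see the structures, the bonds that change, the level, the medium and what was asked. It could see no number of the calculation.

The step as drawn: `C/[CH:9]=[CH:6]/[CH:4]=[N:7]\O>>C[C@H:9]1[N:7](O)[CH:4]=[CH:6]1`.

Reading along the chain of `C/[CH:9]=[CH:6]/[CH:4]=[N:7]\O`: C9 carries the methyl group and is double-bonded to C6, C6 is singly bonded to C4, C4 is double-bonded to N7, and N7 carries the hydroxyl group. The two ends of that chain are C9 and N7. C9-N7 is the new bond, and it closes a four-membered ring of C9, C6, C4 and N7 in `C[C@@H:9]1[CH:6]=[CH:4][N:7]1O`. C6-C9 drops to a single bond, C4-C6 rises to a double bond and C4-N7 drops to a single bond. The methyl group stays outside the ring on C9, and the hydroxyl group stays outside the ring on N7.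

The forecaster reasoned that closing a four-membered ring from an open conjugated chain would be strongly uphill. It reasoned that two double bonds and their conjugation would be traded for one new single bond and one isolated double bond. The forecaster concluded that the forward barrier should contain the full energy of reaction plus the intrinsic barrier of the pericyclic step. The forecaster judged that the methyl and hydroxyl groups would do little to change this. It inferred that a step this uphill should have a transition state resembling the product. It expected the forming C9-N7 distance to be fairly short at that point. It concluded that the transition state would be late. It guessed one figure for the barrier and one for the length of C9-N7.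

Now the calculation. Unless something else is named, an energy here is an electronic energy at ωB97M-V/def2-TZVP on geometries from B3LYP-D3(BJ)/def2-SVP in the gas phase, and a barrier is counted from the minimum at the reactant end of the path.

Closing the ring comes with a reaction energy of 20.4 kcal/mol in electronic energy between the minima at the two ends of the path at ωB97M-V/def2-TZVP//B3LYP-D3(BJ)/def2-SVP in the gas phase. For the climb to the saddle point, on the geometries optimised at B3LYP-D3(BJ)/def2-SVP, the saddle point's and those of the minima on both sides, the barrier in electronic energy above the minimum at the reactant end of the path in the gas phase comes to 63.1 kcal/mol at B3LYP-D3(BJ)/def2-SVP, 65.5 kcal/mol at M06-2X/def2-TZVP and 64.0 kcal/mol at ωB97M-V/def2-TZVP. The blind forecast of 42.0 kcal/mol for the barrier in electronic energy above the minimum at the reactant end of the path at ωB97M-V/def2-TZVP//B3LYP-D3(BJ)/def2-SVP in the gas phase came out 22.0 kcal/mol too low.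

Next, the path itself: along the path the bonds change in one stage. The new bond is the one to follow through the geometry. The optimised structures have C9-N7 at 1.52 Å at the product end of the path and C9-N7 at 2.18 Å at the transition state. The forecast of 2.05 Å for C9-N7 came out 0.13 Å too short, which counts as a hit.

For what comes next, charges are IAO charges and bond orders are Wiberg bond orders in the IAO basis, at B3LYP-D3(BJ)/def2-SVP. The two ends of the new bond come up now. The carbon end has a charge of -0.11 e on C9 at the reactant end of the path and a charge of -0.05 e on C9 at the transition state. The nitrogen end has a charge of -0.06 e on N7 at the reactant end of the path and a charge of -0.11 e on N7 at the transition state.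

At the saddle point the new bond shows a bond order of 0.54 for C9-N7. The three bonds of the old chain come with a bond order of 1.27 for C6-C9, a bond order of 1.64 for C4-C6 and a bond order of 1.26 for C4-N7. C9-N7 has covered 55% of the way to its product bond order. On the look of the saddle point, the blind forecast that the transition state would be late does not hold: this is a central transition state.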